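`C[CH:6]1[O:7][O:4][CH:1]=[CH:9]1`

Let us start with the ring in which the bonds change. At the saddle point the reacting atoms form a ring of five atoms: C6, O7, O4, C1 and C9. We draw the reactant `C[CH:6]1[O:7][O:4][CH:1]=[CH:9]1` on the left of the board. C6 carries the methyl group and is bonded to O7 and to C9. O7 is bonded to O4, O4 to C1, and C1 shares a double bond with C9.

Now the product, `C/[CH:6]=[CH:9]/[CH:1]=[O+:4]\[O-:7]`, on the right. It is an open chain. C6-O7 breaks, and that is the only bond that is cut. C6-C9 rises to a double bond. C1-C9 drops to a single bond. C1-O4 rises to a double bond. The link between the two oxygen atoms stays, O4 now bears a formal positive charge, and O7, bonded to O4 alone, bears a formal negative charge. So a neutral ring opens to a chain with separated formal charges, all in the same step, written in full as `C[CH:6]1[O:7][O:4][CH:1]=[CH:9]1>>C/[CH:6]=[CH:9]/[CH:1]=[O+:4]\[O-:7]`.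

What do we want to know? How high is the climb to this saddle point? And how much does that number move when we keep the structures and change only the way the energy is evaluated? How does the energy of the open chain stand against that of the ring?

We need a convention to speak about energies, and here it is: the level is B3LYP-D3(BJ)/def2-SVP in the gas phase and the energies are given in electronic energy, unless something else is named; a barrier is counted from the minimum at the reactant end of the path.

We walk through the barriers, one functional after another. The calculation gives us all three at once: with the saddle point and the minima on both sides kept as optimised at B3LYP-D3(BJ)/def2-SVP, the barrier in electronic energy above the minimum at the reactant end of the path in the gas phase comes to 36.9 kcal/mol at B3LYP/def2-SVP, 44.9 kcal/mol at M06-2X/def2-TZVP and 36.8 kcal/mol at B3LYP-D3(BJ)/def2-SVP.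

Next, the two ends of the path. With the geometry's own method the calculation gives a reaction energy of 25.2 kcal/mol in electronic energy between the minima at the two ends of the path at B3LYP-D3(BJ)/def2-SVP in the gas phase. Leaving the dispersion term away, we find a reaction energy of 24.9 kcal/mol in electronic energy between the minima at the two ends of the path at B3LYP/def2-SVP//B3LYP-D3(BJ)/def2-SVP in the gas phase. The other functional gives a reaction energy of 32.4 kcal/mol in electronic energy between the minima at the two ends of the path at M06-2X/def2-TZVP//B3LYP-D3(BJ)/def2-SVP in the gas phase.

Now we set the barriers against the geometry's own value. As for the dispersion term, at B3LYP-D3(BJ)/def2-SVP, in electronic energy, the D3(BJ) dispersion term moves the barrier, counted from the minimum at the reactant end of the path, by 0.1 kcal/mol, which counts as about the same. As for the change of functional and basis set, going from B3LYP-D3(BJ)/def2-SVP to M06-2X/def2-TZVP//B3LYP-D3(BJ)/def2-SVP, in electronic energy in the gas phase, raises the barrier, counted from the minimum at the reactant end of the path, by 8.1 kcal/mol.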